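`F[C:6]1=[CH:1][CH2:4][CH:3]=[CH:8][CH2:5]1>>F[c:6]1[cH:1][cH:4][cH:3][cH:8][cH:5]1.[H][H]`

`COc1cccc([C:6]2=[CH:1][CH2:4][CH:3]=[CH:8][CH2:5]2)c1>>COc1cccc(-[c:6]2[cH:1][cH:4][cH:3][cH:8][cH:5]2)c1.[H][H]`

Each of the two reactions drawn here, read from left to right, is a loss of dihydrogen from a cyclohexa-1,4-diene to an arene.

The one change between the two structures lies on C6: the fluoro member carries a fluorine atom there, and the 3-methoxyphenyl member carries a 3-methoxyphenyl group, a benzene ring joined to C6 through one of its carbons, with a methoxy group meta to that link. Each reactant is a six-membered carbon ring with two double bonds. In both members the double bonds are drawn at C1-C6 and C8-C3, and the two methylene carbons, C4 and C5, stand across the ring from each other. One bond forms, H4-H5, and two break, H4-C4 and C5-H5. The varied group therefore sits on an atom that neither gains nor loses a bond to hydrogen. That atom, C6, is directly bonded to C5, which gives up H5, and C1 stands between C6 and C4, which gives up H4. In the 3-methoxyphenyl member, the methoxy group stands on the attached ring, outside the ring that reacts. One product is dihydrogen in both members. The other is the arene `Fc1ccccc1` for the fluoro member and the arene `COc1cccc(-c2ccccc2)c1` for the 3-methoxyphenyl member.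

The two barriers have the same kind of zero: the reactant at its lowest located minimum; the energies in both media rest on the geometries optimised in the gas phase; gaps of 1.0 kcal/mol or less are left uncalled; the barriers are given in electronic energy, all of them at B3LYP-D3(BJ)/def2-SVP.

In the gas phase the calculation gives 50.2 kcal/mol for the fluoro member and 46.2 kcal/mol for the 3-methoxyphenyl member, a gap of 4.0 kcal/mol with the 3-methoxyphenyl member as the lower.

The fluoro member's barrier stands at 50.0 kcal/mol and the 3-methoxyphenyl member's at 45.9 kcal/mol in a conductor-like polarizable continuum model of acetonitrile; the gap is 4.1 kcal/mol, and the lower barrier is the 3-methoxyphenyl member's.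

With the change of medium the fluoro member's barrier moves by -0.2 kcal/mol and the 3-methoxyphenyl member's by -0.3 kcal/mol: the gap (the 3-methoxyphenyl member's barrier less the fluoro member's) goes from -4.0 kcal/mol to -4.1 kcal/mol and so moves by 0.1 kcal/mol.

With 107 pairs of 71 reactions of this class counted, the same change of medium moves a barrier by 0.3 kcal/mol in the median and a pair's gap by 0.1 kcal/mol, sizes without sign; eight of ten gaps move by 0.2 kcal/mol or less; among the 45 pairs with a called gap in the gas phase the order is the same in the conductor-like model of acetonitrile for 44, the other way round for none and too close to call for 1; the count takes in this pair too.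

When a further pair of the class is taken up, the gap in the conductor-like model of acetonitrile is usually found within 0.2 kcal/mol of the gap in the gas phase; the barriers themselves move at least twice as far: 0.3 kcal/mol in the median against 0.1 kcal/mol; none of these numbers says how accurate the continuum model is.

Here the gap moves by 0.1 kcal/mol, which is within the allowance of 0.2 kcal/mol; the order of the two holds, with the 3-methoxyphenyl member the lower in the gas phase as in the conductor-like model of acetonitrile.

How often such an estimate holds was counted on some computed cases of the class; for further cases it may hold less often.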